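In `[N-:2]=[N+:8]=[O:3].Fc1cc(F)cc(C[C:4]#[CH:6])c1>>Fc1cc(F)cc(C[c:4]2[n:2][n:8][o:3][cH:6]2)c1`, you have to make O3-C6 and N2-C4, and no bond is drawn as breaking. As drawn, from left to right, this step is a 1,3-dipolar cycloaddition of nitrous oxide to an alkyne. What is each molecule? `[N-:2]=[N+:8]=[O:3]` is a chain of three atoms, N2, N8 and O3, joined by the double bonds N8-N2 and O3-N8, with a formal negative charge on N2 and a formal positive charge on N8. Its partner `[CH:6]#[C:4]Cc1cc(F)cc(F)c1` is a terminal alkyne with the triple bond C6-C4: C6 bears a hydrogen, and C4 bears a methylene group that leads to a benzene ring with two fluorine atoms, each meta to that methylene group. Which end of the chain meets which carbon? The oxygen end, O3, meets C6, the carbon with the hydrogen, and the nitrogen end, N2, meets C4, the carbon with the methylene group. What is new in the product? A ring through C4, N2, N8, O3 and C6, drawn with no formal charges on N2 or N8. Harmonic frequencies, geometries and energies all come from B3LYP-D3(BJ)/def2-SVP, gas phase; both barriers are heights above the separated molecules; throughout this class two molecules meet at the saddle point. Vibrations keep half a quantum each even at absolute zero: the zero-point energy; its change on the way to the saddle point goes into the barrier. With zero-point energy the barrier of this step reads 24.5 kcal/mol, in electronic energy 23.8 kcal/mol: they differ by the correction, +0.7 kcal/mol. Four in five of 119 counted steps of the class show a correction from +0.5 kcal/mol to +0.7 kcal/mol, median +0.6 kcal/mol; this step's correction lies at the upper end of that range. An estimate for a further step of the class: its electronic barrier and 0.6 kcal/mol on top, give or take 0.1 kcal/mol; at least four counted steps in five bear that out. For this step the sum is 24.4 kcal/mol, the computed barrier 24.5 kcal/mol: a gap of 0.1 kcal/mol, inside the margin.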